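First thing I want to pin down: how high is the barrier when the pyridine and the naphthalene in this compound swing past each other? Here is the drawing to work from. `c1ccc2cc[cH:4][c:9]([c:8]2[cH:1]1)-[c:3]1[cH:7]cnc[c:5]1[C@H:2]1C(=C(NC(C)=C1C(=O)OCC)C)C#N`

The source of both geometries and energies is OrbMol v2 (a neural network potential).

Start reading at the dihydropyridine ring. Its nitrogen carries a hydrogen, and each carbon bonded to that nitrogen carries a methyl group. Further round sit an ethyl ester on one side and a nitrile on the other. The saturated ring carbon holds H2 and is bonded to C5 of a pyridine ring. Next to C5 in that pyridine is C3, and C3 is bonded to C9 of a naphthalene. That single bond, C3-C9, is the moving part, and everything else comes along for the ride.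

No bond forms or breaks: this is a rotation about the bond that joins two aromatic rings, by way of the flat form.

Now look at what flanks the bond. Next to the axis, C7 bears a hydrogen, C5 bears a branched alkyl carbon, C4 bears a hydrogen and C8 belongs to a fused ring. H1 sits on the ring carbon bonded to C8, in the neighbouring ring of the naphthalene.

The drawing leaves several things open, and I'm writing them down before looking at any numbers. Which atoms have to slip past each other on the way through? How tight do the hydrogens get on each edge? Do the bond C3-C9 and the angle at C3 give way at all? And does the end form sit level with the start?

Take the route first. In the flat form C5 lines up with C4, and C7 with C8. At the transition state the twist about C3-C9 comes to 3°; it is about 65° in the form it leaves and about 65° in the form it reaches. At the saddle point the torsion angle C5-C3-C9-C8 comes to 177°.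

Next, the contacts on the two edges. Where C5 passes C4, H2···H4 closes to 1.69 Å in the transition state. Where C7 passes C8, H7···H1 closes to 1.84 Å in the transition state.

Then the frame that carries them. C3-C9 is 1.49 Å in the form it leaves, 1.50 Å at the saddle point and 1.49 Å in the form it reaches. In the form it leaves the angle C5-C3-C9 is 124°, at the transition state 127°, in the form it reaches 123°.

On to the energies.

The scale is gas-phase electronic energy, from the first minimum, except where stated.

The climb goes through a saddle point 24.3 kcal/mol above the start in electronic energy, and the figure I'll carry away is a free energy barrier of 25.5 kcal/mol at 298 K (low modes treated after Grimme).

One initial conformer lies behind the barrier.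

The second minimum sits 2.3 kcal/mol above the first in electronic energy. In free energy at 298 K the end lies at 1.9 kcal/mol against the start. The ledger for the end form also holds a return barrier of 22.0 kcal/mol in electronic energy.

The potential was built to copy ωB97M-V with def2-TZVPD.

One last line for my own file, about the other route around the axis.

Only this passage was computed, not the one that brings C5 past C8.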